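Let us stand at the reactant end, where every bond is still as drawn, and put the step on the board: `CS(=O)(=O)[N:9]=[N+:6]=[N-:3].CC(=O)N[CH:8]=[CH2:7]>>CC(=O)N[C@H:8]1[N:3]=[N:6][N:9](S(C)(=O)=O)[CH2:7]1`.

The step drawn here, read from left to right, is a 1,3-dipolar cycloaddition of an azide to an alkene.

We start with the azide. It is a chain of three nitrogens, N9, N6 and N3. N9 carries the methylsulfonyl group, a sulfur with two oxygens and a methyl group on it. N6, in the middle, has a formal positive charge, and N3, at the open end, has a formal negative charge. The alkene has two carbons. C8 carries the amide nitrogen with its acetyl group, and C7 is a methylene end.

Now we read across the arrow. Two bonds form: N9-C7 and N3-C8. N9, the nitrogen with the sulfonyl group, pairs with the methylene carbon C7, and N3 pairs with C8, the carbon that carries the amide nitrogen. N6 makes neither new bond. C7-C8 drops to a single bond, and N9-N6 drops to a single bond. The drawn product is a ring of five atoms, C8, N3, N6, N9 and C7, with a double bond between N3 and N6, and it has no formal charges left. C8 is now a stereocentre, with its hydrogen, the amide nitrogen, N3 and C7 around it. N9 keeps the methylsulfonyl group.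

Those are the facts of the drawing. To go on we need numbers, and numbers need a convention. The setting, unless another is named: electronic energy, B3LYP-D3(BJ)/def2-SVP, the gas phase, with a barrier measured from the complex of the two partners. Bond orders are Wiberg bond orders in the IAO basis.

Where on the way does the transition state lie? In the calculation, 43% of the stretch of the path in which the bonds change lies before the transition state.

We keep our eyes on the pairs N9 and C7, N3 and C8, the two contacts that the ring needs. The calculation finds that the point at 43% of the stretch of the path in which the bonds change has an electronic energy at B3LYP-D3(BJ)/def2-SVP in the gas phase of 22.9 kcal/mol above the complex of the two partners, with 2.09 Å for N9-C7 (bond order 0.35), 2.23 Å for N3-C8 (0.32).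

How high is the barrier? The calculation gives a 22.9 kcal/mol barrier at B3LYP-D3(BJ)/def2-SVP in the gas phase, in electronic energy, above the complex of the two partners. Beside it we write a 27.1 kcal/mol barrier at ωB97M-V/def2-TZVP//B3LYP-D3(BJ)/def2-SVP in the gas phase, in electronic energy, above the complex of the two partners.

How far have the bond changes come at the transition state? Judged by how far the bond changes have come at the transition state, 35% on average (under 40% early, over 60% late), the transition state is early; the per cent of the stretch says where it lies on the way, which is another measure. The path runs in one stage.

We go on along the path and look at N9-C7 and N3-C8 once more. On the computed path, the point at 100% of the stretch of the path in which the bonds change has an electronic energy at B3LYP-D3(BJ)/def2-SVP in the gas phase of 9.4 kcal/mol below the complex of the two partners, with 1.53 Å for N9-C7 (bond order 0.92), 1.61 Å for N3-C8 (0.89).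

At 100% of that stretch the path is not yet at its end: the energy there lies 7.6 kcal/mol above the minimum at the product end of the path. For the step as drawn, the calculation has a -17.0 kcal/mol reaction energy at B3LYP-D3(BJ)/def2-SVP in the gas phase, in electronic energy, between the minima at the two ends of the path.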